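Start at the reactant end of the path, with every bond as drawn, and read the reaction the way you do when planning one: `c1ccc([C:9]#[N+:5][CH2-:7])cc1.COC(=O)OC[C:8]#[CH:4]>>COC(=O)OC[C:8]1=[CH:4][CH2:7][N:5]=[C:9]1c1ccccc1`. The step drawn here, read from left to right, is a 1,3-dipolar cycloaddition of a nitrile ylide to an alkyne.

Look at the left side first. In the nitrile ylide, C9 carries the phenyl ring and is triple-bonded to N5, which has the formal plus charge. N5 is joined to C7, the methylene end, which has the formal minus charge. The alkyne is terminal: C4 carries the hydrogen, and C8 carries the methylene group that links it to the carbonate.

Now the right side. The two molecules are joined in a five-membered ring that holds one nitrogen, and the whole is drawn as a neutral molecule. Two bonds form: C9-C8 and C7-C4. C8-C4 and C9-N5, drawn triple on the left, stand double on the right. The phenyl ring stays on C9 and the carbonate side chain stays on C8, so these two substituents end up on neighbouring ring carbons. C4 keeps its hydrogen and C7 keeps both of its hydrogens, so one methylene carbon sits in the ring between N5 and C4.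

Anyone planning this reaction wants a few plain things from the calculation: where the transition state lies, the height of the barrier, and what the forming bonds look like there. For all that comes next, the setting, unless another is named: electronic energy, B3LYP-D3(BJ)/def2-SVP, the gas phase, with a barrier measured from the complex of the two partners. Likewise, by bond order is meant the Wiberg bond order in the IAO basis.

Where on the way does the transition state lie? 29% of the stretch of the path in which the bonds change lies before the transition state. What do C9-C8 and C7-C4 measure at that point? 29% of the way along the stretch of the path in which the bonds change, the electronic energy at B3LYP-D3(BJ)/def2-SVP in the gas phase lies 10.2 kcal/mol above the complex of the two partners; C9-C8 measures 2.45 Å (bond order 0.19), C7-C4 measures 2.49 Å (0.21).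

How high is the climb? The calculation gives a barrier that comes to 10.2 kcal/mol in electronic energy above the complex of the two partners at B3LYP-D3(BJ)/def2-SVP in the gas phase. Right beside it comes a barrier that comes to 12.1 kcal/mol in electronic energy above the complex of the two partners at ωB97M-V/def2-TZVP//B3LYP-D3(BJ)/def2-SVP in the gas phase.

How far have the two forming bonds come at the transition state? The two forming bonds have made 19% of their change in bond order at the transition state, on average: by that measure (under 40% early, over 60% late) it is early; where it lies on the way, in per cent of the stretch, is another measure. The path runs in one stage.

Now look at C9-C8 and C7-C4 where the stretch of bond change runs out. 100% of the way along the stretch of the path in which the bonds change, the electronic energy at B3LYP-D3(BJ)/def2-SVP in the gas phase lies 70.1 kcal/mol below the complex of the two partners; C9-C8 measures 1.65 Å (bond order 0.98), C7-C4 measures 1.55 Å (1.00). The path goes on beyond the point at 100% of that stretch: the energy there is still 15.0 kcal/mol above the minimum at the product end of the path. For the whole step, the calculation gives a reaction energy that comes to -85.1 kcal/mol in electronic energy between the minima at the two ends of the path at B3LYP-D3(BJ)/def2-SVP in the gas phase.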